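A: Start with what the forecaster could see. It had the structures `C[C:6]1=[CH:5][CH2:4][N:9]=[N:8][C@H:1]1C`, `C=C/C(C)=C\C` and `N#N`, the list of bonds that change, the level of theory and the medium. It had no number of the calculation.

B: What can anyone read off those structures?

A: A ring of six atoms, running C1, C6, C5, C4, N9, N8 and back to C1. A carbon-carbon double bond joins C5 and C6, and a nitrogen-nitrogen double bond joins N8 and N9. C6 and C1 each carry a methyl group, and C4 is a methylene.

B: And which bonds change?

A: C4-N9 and C1-N8 break. N8-N9 ends up as the triple bond of dinitrogen. C4-C5 and C6-C1 rise to double bonds, and C5-C6 drops to a single bond.

A: The step drawn here, read from left to right, is a retro-Diels-Alder loss of dinitrogen from a 3,6-dihydropyridazine to a diene.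

B: What did the forecaster make of that?

A: The forecaster reasoned that the new triple bond and the conjugation of the diene should make the step strongly exothermic. It reasoned that such a driving force should push the transition state toward the reactant side. It concluded that the transition state would be early.

B: And the two breaking bonds?

A: The forecaster expected both to be only moderately stretched at the transition state. It reasoned that they would not be equivalent. It thought that partial radical or cationic character should be better stabilised at the secondary centre C1 than at the C4 methylene. It expected C1-N8 to run ahead and to be the longer bond at the transition state.

B: What about the height of the climb?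

A: The forecaster thought that carbon-nitrogen sigma bonds beside the nitrogen-nitrogen double bond should be weak. It expected a barrier beneath that of an all-carbon ring of the same kind. It also reasoned that the distortion needed to break these bonds should still have to be paid for.

B: Then to the calculation. How much energy is at stake in the whole step?

A: Unless something else is named, an energy here is an electronic energy at ωB97X-D/def2-TZVP on geometries from B3LYP-D3(BJ)/def2-SVP in the gas phase, and a barrier is counted from the reactant at its lowest located minimum. The calculation arrives at a reaction energy of -34.0 kcal/mol in electronic energy between the separate, relaxed molecules of the two sides at ωB97X-D/def2-TZVP//B3LYP-D3(BJ)/def2-SVP in the gas phase.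

B: And the climb to the saddle point?

A: In the calculation, the barrier in electronic energy above the reactant at its lowest located minimum in the gas phase, always with the saddle point and the minima on both sides as optimised at B3LYP-D3(BJ)/def2-SVP, comes to 13.8 kcal/mol at B3LYP-D3(BJ)/def2-SVP, 16.5 kcal/mol at M06-2X/6-311+G(d,p), 17.2 kcal/mol at M06-2X/6-31G(d), 20.2 kcal/mol at ωB97X-D/def2-SVP and 18.4 kcal/mol at ωB97X-D/def2-TZVP. The blind forecast of 33.0 kcal/mol for the barrier in electronic energy above the reactant at its lowest located minimum at ωB97X-D/def2-TZVP//B3LYP-D3(BJ)/def2-SVP in the gas phase was 14.6 kcal/mol too high.

B: Now the geometry. Where do the two breaking bonds begin, and where do they stand at the saddle point?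

A: The computed path opens with C4-N9 at 1.50 Å at the reactant end of the path and reaches C4-N9 at 1.88 Å at the transition state. The forecast of 2.05 Å for C4-N9 was 0.17 Å too long.

B: And the bond on the other side of the ring?

A: The optimised structures have C1-N8 at 1.50 Å at the reactant end of the path and then C1-N8 at 1.85 Å at the transition state. The forecast of 2.15 Å for C1-N8 was 0.30 Å too long.

B: Lengths are one measure. What describes the bonding at the saddle point?

A: The bond orders are of Wiberg's kind, in the IAO basis and the charges are IAO charges, at B3LYP-D3(BJ)/def2-SVP. For the breaking bonds, the bond order of C4-N9 at the transition state, 0.55, and that of C1-N8, 0.56, are about the same. The carbon chain carries a C4-C5 bond order of 1.31 at the transition state, a C6-C1 bond order of 1.23 and a C5-C6 bond order of 1.54. The nitrogen pair has an N8-N9 bond order of 2.38.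

B: How do the two breaking bonds run along the path?

A: Along the path C4-N9 and C1-N8 change together, and the path has a single stage. The computed saddle point has a synchronicity of 0.97 at the transition state.

B: And how far have they come by then?

A: C4-N9 has covered 43% of the way to its product bond order at the transition state, and C1-N8 has covered 41% of the way to its product bond order. On average the two breaking bonds stand at 42% of their change in bond order. On the position of the transition state, the blind forecast that the transition state would be early does not hold: this is a central transition state.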